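`COC(=O)c1ccc([CH2:5][CH2:6][Se@:7](C)=[O:2])cc1>>COC(=O)c1ccc([CH:5]=[CH2:6])cc1.C[Se:7][OH:2]`

`CC(=O)N[CH2:5][CH2:6][Se@@:7](C)=[O:2]>>CC(=O)N[CH:5]=[CH2:6].C[Se:7][OH:2]`

The two reactions drawn here belong to one class: read from left to right, each is a selenoxide syn elimination.

Both reactions share one reacting chain. C5 carries H5 and is bonded to the methylene carbon C6; C6 is bonded to Se7, and Se7 bears a methyl group and the oxygen O2. In each reactant this chain ends in a methyl selenoxide. In both reactions the new bond H5-O2 forms, H5-C5 and C6-Se7 break, C5-C6 rises to a double bond, and Se7-O2 drops to a single bond. The methyl group stays on Se7 throughout.

The one group that differs is the group on C5, and it sits directly on a reacting atom, one that loses H5. In the 4-(methoxycarbonyl)phenyl member, C5 is bonded to a carbon of a benzene ring, and the ring carries a methyl ester at the para position. The reactant of this member is thus a methyl benzoate with the selenoxide chain para to the ester. In the acetamido member, C5 is bonded to the nitrogen of an amide, and that nitrogen carries an acetyl group and one hydrogen.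

Each reaction gives two products. One is an alkene with its double bond between C5 and C6, and it keeps the group of its member on C5. The other is the same in both reactions: a selenium compound in which Se7 holds its methyl group and O2, with the former H5 now on O2.

For either member a barrier is the height above the reactant at its lowest located minimum; the level B3LYP-D3(BJ)/def2-SVP and the gas phase apply to every barrier here; gaps of 1.0 kcal/mol or less are left uncalled; both kinds of energy are computed on one set of geometries, optimised at B3LYP-D3(BJ)/def2-SVP, with the harmonic frequencies from there; for the free energies every molecule counts as an ideal gas at 1 atm and 298.15 K.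

In electronic energy the barrier is 17.7 kcal/mol for the 4-(methoxycarbonyl)phenyl member and 22.0 kcal/mol for the acetamido member; between the two lies a gap of 4.3 kcal/mol, the 4-(methoxycarbonyl)phenyl member being the lower.

In free energy the calculation gives 13.8 kcal/mol for the 4-(methoxycarbonyl)phenyl member and 18.0 kcal/mol for the acetamido member: the two lie 4.2 kcal/mol apart, and the 4-(methoxycarbonyl)phenyl member has the lower barrier.

Going from electronic energy to free energy, the barrier of the 4-(methoxycarbonyl)phenyl member moves by -3.9 kcal/mol, that of the acetamido member by -4.0 kcal/mol; taken as the acetamido member's barrier less the 4-(methoxycarbonyl)phenyl member's, the gap is +4.3 kcal/mol in electronic energy and +4.2 kcal/mol in free energy, a move of 0.1 kcal/mol.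

Over 76 counted pairs, made of 74 reactions of this class, the same change of the kind of energy moves a barrier by 3.9 kcal/mol in the median and a pair's gap by 0.4 kcal/mol, sizes without sign; eight of ten gaps move by 0.9 kcal/mol or less; where the gap is called in electronic energy, in 50 pairs, the order holds in free energy in 40, turns in 1 and is too close to call in 9; the class's count takes in this pair too.

When a further pair of the class is taken up, the estimate of the gap in free energy is the gap in electronic energy, to within 0.9 kcal/mol in eight cases of ten; a barrier by itself moves by 3.9 kcal/mol in the median, at least twice as far as a gap (0.4 kcal/mol); these numbers are on the change of the kind of energy alone, not on how true the harmonic treatment is.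

Here the gap moves by 0.1 kcal/mol, which is within the allowance of 0.9 kcal/mol; and the order stands: the lower barrier is the 4-(methoxycarbonyl)phenyl member's in electronic energy and in free energy.

How often such an estimate holds was counted on some computed cases of the class; for further cases it may hold less often.

The electronic barriers are better taken from ωB97M-V/def2-TZVP, which on the same geometries gives 24.0 kcal/mol for the 4-(methoxycarbonyl)phenyl member and 30.0 kcal/mol for the acetamido member.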